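Two small molecules, and the drawings already say where they meet. In `O=[C:9]=[CH:2]F` the ketene carbon C9 carries a doubly bonded oxygen and is double-bonded to C2, and C2 bears a fluorine and a hydrogen. In `[O:4]=[CH:3]CC1CCCC1` the aldehyde carbon C3 carries a hydrogen and a methylene group, that methylene leads on to a cyclopentane ring, and C3 is double-bonded to O4. The reaction as a whole is `O=[C:9]=[CH:2]F.C1CCC(C[CH:3]=[O:4])C1>>O=[C:9]1[C@@H:2](F)[C@H:3](CC2CCCC2)[O:4]1`. C2-C3 is a new bond, and C9-O4 is a new bond as well. C2-C9 drops to a single bond, and C3-O4 drops to a single bond. The drawn product, `O=C1O[C@@H](CC2CCCC2)[C@@H]1F`, is a four-membered ring of three carbons and one oxygen, with the fluorine on one ring carbon and the cyclopentylmethyl group on the next.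

The saddle point and the minima on both sides were optimised at B3LYP-D3(BJ)/def2-SVP in gas phase, and every other level here is a single point on those structures. How high is the barrier at that level? What figure does each of the other levels put on this one saddle point?

For the figures, unless something else is named, an energy here is an electronic energy at B3LYP-D3(BJ)/def2-SVP in the gas phase, and a barrier is counted from the complex of the two partners. The step has a barrier of 15.4 kcal/mol in electronic energy above the complex of the two partners at B3LYP-D3(BJ)/def2-SVP in the gas phase. Two levels sharing a basis set come next. The first of the pair gives a barrier of 15.4 kcal/mol in electronic energy above the complex of the two partners at B3LYP/6-31G(d)//B3LYP-D3(BJ)/def2-SVP in the gas phase. The second of the pair gives a barrier of 14.2 kcal/mol in electronic energy above the complex of the two partners at B3LYP-D3(BJ)/6-31G(d)//B3LYP-D3(BJ)/def2-SVP in the gas phase. A further level, on the basis set of the geometry, gives a barrier of 13.2 kcal/mol in electronic energy above the complex of the two partners at PBE0-D3(BJ)/def2-SVP//B3LYP-D3(BJ)/def2-SVP in the gas phase. Then come two levels with basis sets of their own. One of them brings a barrier of 19.2 kcal/mol in electronic energy above the complex of the two partners at M06-2X/6-311+G(d,p)//B3LYP-D3(BJ)/def2-SVP in the gas phase. The list closes with a barrier of 17.2 kcal/mol in electronic energy above the complex of the two partners at ωB97M-V/def2-TZVP//B3LYP-D3(BJ)/def2-SVP in the gas phase.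

And the two ends of the path, how far apart do they lie? The geometry's own level has a -36.6 kcal/mol reaction energy in electronic energy between the minima at the two ends of the path at B3LYP-D3(BJ)/def2-SVP in the gas phase. The first of the pair has a -36.1 kcal/mol reaction energy in electronic energy between the minima at the two ends of the path at B3LYP/6-31G(d)//B3LYP-D3(BJ)/def2-SVP in the gas phase. The second of the pair has a -37.5 kcal/mol reaction energy in electronic energy between the minima at the two ends of the path at B3LYP-D3(BJ)/6-31G(d)//B3LYP-D3(BJ)/def2-SVP in the gas phase. Next in line stands a -45.1 kcal/mol reaction energy in electronic energy between the minima at the two ends of the path at PBE0-D3(BJ)/def2-SVP//B3LYP-D3(BJ)/def2-SVP in the gas phase. After that comes a -37.3 kcal/mol reaction energy in electronic energy between the minima at the two ends of the path at M06-2X/6-311+G(d,p)//B3LYP-D3(BJ)/def2-SVP in the gas phase. The list closes with a -39.3 kcal/mol reaction energy in electronic energy between the minima at the two ends of the path at ωB97M-V/def2-TZVP//B3LYP-D3(BJ)/def2-SVP in the gas phase.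

Now back to the barrier, with each level set against the geometry's own, in the order used above. For the first of the pair, going from B3LYP-D3(BJ)/def2-SVP to B3LYP/6-31G(d)//B3LYP-D3(BJ)/def2-SVP, in electronic energy in the gas phase, moves the barrier, counted from the complex of the two partners, by 0.1 kcal/mol, which counts as about the same. For the second of the pair, going from B3LYP-D3(BJ)/def2-SVP to B3LYP-D3(BJ)/6-31G(d)//B3LYP-D3(BJ)/def2-SVP, in electronic energy in the gas phase, lowers the barrier, counted from the complex of the two partners, by 1.2 kcal/mol. On the basis set of the geometry, going from B3LYP-D3(BJ)/def2-SVP to PBE0-D3(BJ)/def2-SVP//B3LYP-D3(BJ)/def2-SVP, in electronic energy in the gas phase, lowers the barrier, counted from the complex of the two partners, by 2.1 kcal/mol. Of the two levels with basis sets of their own, the first case reads like this on the page of a paper: going from B3LYP-D3(BJ)/def2-SVP to M06-2X/6-311+G(d,p)//B3LYP-D3(BJ)/def2-SVP, in electronic energy in the gas phase, raises the barrier, counted from the complex of the two partners, by 3.8 kcal/mol. Finally, going from B3LYP-D3(BJ)/def2-SVP to ωB97M-V/def2-TZVP//B3LYP-D3(BJ)/def2-SVP, in electronic energy in the gas phase, raises the barrier, counted from the complex of the two partners, by 1.9 kcal/mol.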